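At the reactant end of the path two intact molecules face each other: the alkene `COC[C:7](C)=[CH2:4]` and the peracid `C[C:8](=[O:1])[O:2][OH:6]`. In the alkene, C7 carries a methyl group and a methoxymethyl group and is doubly bonded to the methylene carbon C4. In the peracid, the carbonyl carbon C8 bears the carbonyl oxygen O1 and the oxygen O2, which is joined to the terminal oxygen O6, and O6 holds the hydrogen H6. The products are the epoxide `COC[C@:7]1(C)[CH2:4][O:6]1` and the acid `C[C:8]([OH:1])=[O:2]`.

Reading reactants against products fixes the bookkeeping. O6 is handed to the alkene: C4-O6 forms and C7-O6 forms, closing a three-membered ring, while C4-C7 drops to a single bond. O6-O2 breaks, which releases the acid fragment. The hydrogen moves within the peracid: O6-H6 breaks and H6-O1 forms. In the acid fragment the two oxygens exchange roles, so that O2-C8 rises to a double bond and C8-O1 drops to a single bond.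

The drawn structures leave several matters open. Does all of this happen in one passage over one summit? Where along the path does the summit lie, and how high is it? Does the hydrogen move while the oxygen is being delivered, or at another time?

Two conventions are needed to read what comes next. For the bonds, bond orders are Wiberg bond orders in the IAO basis. For the energies, what follows is electronic energy at B3LYP-D3(BJ)/def2-SVP in the gas phase wherever nothing else is named, with each barrier counted from the complex of the two partners.

On the overall form of the profile, the path has a single stage. The place to look on the way up is the peroxide linkage and the two contacts from O6 to the alkene carbons, with the hydrogen as a point of reference: 27% into the stretch of the path in which the bonds change, the electronic energy at B3LYP-D3(BJ)/def2-SVP in the gas phase stands at 16.0 kcal/mol above the complex of the two partners; C4-O6 is 2.20 Å long (bond order 0.21), C7-O6 is 2.23 Å long (0.17), H6-O1 is 1.65 Å long (0.14), O6-H6 is 1.00 Å long (0.72), O6-O2 is 1.72 Å long (0.66).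

Where does the summit stand? According to the computed path, the transition state comes at 38% of the stretch of the path in which the bonds change, and judged by how far the bond changes have come, the transition state is early. The climb to that point amounts to a 17.2 kcal/mol barrier in electronic energy above the complex of the two partners at B3LYP-D3(BJ)/def2-SVP in the gas phase. A single-point evaluation on the same geometries returns a 26.3 kcal/mol barrier in electronic energy above the complex of the two partners at ωB97M-V/def2-TZVP//B3LYP-D3(BJ)/def2-SVP in the gas phase. The case thus comes with two values for one summit, and each belongs to its own method.

Past the summit the same five bonds deserve a second reading, with attention to the position of H6 between its two oxygens: 49% into the stretch of the path in which the bonds change, the electronic energy at B3LYP-D3(BJ)/def2-SVP in the gas phase stands at 15.9 kcal/mol above the complex of the two partners; C4-O6 is 1.97 Å long (bond order 0.44), C7-O6 is 2.02 Å long (0.34), H6-O1 is 1.58 Å long (0.19), O6-H6 is 1.03 Å long (0.68), O6-O2 is 1.94 Å long (0.39).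

What remains is the sequence, and here only those pairs of bonds are discussed for which the calculation separates them. For the peroxide bond and the bond that holds the hydrogen, along the path O6-O2 changes before O6-H6. For the contact at the methylene carbon, along the path H6-O1 lags behind C4-O6. The midpoints locate this on the path: O6-O2 reaches half of its change at 41% of the stretch of the path in which the bonds change, whereas O6-H6 reaches half of its change at 81% of that stretch. As for the two halves of the hydrogen transfer themselves, along the path H6-O1 and O6-H6 change together.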